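The first sight is the step as drawn, `O=[C:4](O)[CH:7]1[C:1](=O)[NH:9]1>>O=[C:4](O)[NH:9][CH:7]=[C:1]=O`. The forecaster pictured a skeletal rearrangement of a small ring in one motion. The drawn reactant holds a three-membered ring of C7, C1 and N9, with a carbonyl oxygen on C1 and a carboxylic acid group on C7, attached through C4. In the product that group stands on N9. N9-C4 forms, C7-C4 breaks, N9-C1 breaks, and C7-C1 rises to a double bond.

The forecaster reasoned that C4 would have to pass through a bridging geometry over the C7 to N9 edge. A shift of this kind should be costly with no charged or radical centre at hand. The forecaster expected that cost to outweigh what opening the ring would give back. It reasoned that C4 would stand between its old and new partners, so C7-C4 should be stretched. N9-C1, in fact the ring's short amide bond, was mistakenly thought to start long and weak, so on that premise it should stretch less dramatically. The forecaster judged that breaking and forming would be balanced with C4 in a bridging position, and it concluded that the transition state would be central.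

How high does the path climb? Barriers are counted from the minimum at the reactant end of the path; unless something else is named they are given in electronic energy, in the gas phase, at ωB97M-V/def2-TZVP//B3LYP-D3(BJ)/def2-SVP. The overall balance of the step is a reaction energy in electronic energy between the minima at the two ends of the path at ωB97M-V/def2-TZVP//B3LYP-D3(BJ)/def2-SVP in the gas phase that comes to -13.5 kcal/mol. For the climb itself the calculation gives a barrier in electronic energy above the minimum at the reactant end of the path at ωB97M-V/def2-TZVP//B3LYP-D3(BJ)/def2-SVP in the gas phase that comes to 60.7 kcal/mol. The blind forecast of 48.0 kcal/mol for the barrier in electronic energy above the minimum at the reactant end of the path at ωB97M-V/def2-TZVP//B3LYP-D3(BJ)/def2-SVP in the gas phase came out 12.7 kcal/mol too low.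

Geometry comes next, beginning with the bonds that break. The optimised reactant has C7-C4 at 1.51 Å at the reactant end of the path and N9-C1 at 1.36 Å. Moving to the saddle point, the structure has C7-C4 at 1.77 Å at the transition state. The forecast of 2.05 Å for C7-C4 came out 0.28 Å too long. For the ring bond to C1, the same structure has N9-C1 at 1.51 Å. The forecast of 1.95 Å for N9-C1 came out 0.44 Å too long. The bond being made shows N9-C4 at 1.57 Å, and the path ends with N9-C4 at 1.39 Å at the product end of the path.

How far has each bond come? By bond order is meant the Wiberg bond order in the IAO basis, by charge the IAO charge, at B3LYP-D3(BJ)/def2-SVP. The saddle point carries an N9-C4 bond order of 0.68 at the transition state, a C7-C4 bond order of 0.52 and an N9-C1 bond order of 0.81. The bond between C7 and C1 stands at a C7-C1 bond order of 1.18. The atoms of the new bond carry charges as well. N9 has -0.40 e on N9 at the reactant end of the path, then -0.30 e on N9 at the transition state. C4 has 0.52 e on C4 at the reactant end of the path, then 0.58 e on C4 at the transition state. Set against the whole change of each bond, N9-C4 stands at 61% of its change in bond order, C7-C4 stands at 45% of its change in bond order and N9-C1 stands at 28% of its change in bond order. On average the three forming and breaking bonds stand at 45% of their change in bond order. Comparing the new bond with the two that break, N9-C4 is further along than C7-C4 at the transition state, and at the transition state, N9-C4 is further along than N9-C1. In sequence, along the path N9-C4 changes before N9-C1. The three changes have a synchronicity of 0.81 at the transition state. As for the profile, the path has a single stage. Finally, on the place of this structure along the path, the blind forecast that the transition state would be central holds: the saddle point is central.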